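`COC(=O)[C:5](C(C)=O)=[N+:2]=[N-:7].N#C[C:8](C#N)=[CH2:3]`

The diazo carbon C5 of `COC(=O)[C:5](=[N+:2]=[N-:7])C(C)=O` carries an ester group and an acetyl group, and N7 is the terminal nitrogen of the diazo unit. In `[CH2:3]=[C:8](C#N)C#N`, C8 carries two cyano groups, while C3 is a bare methylene end. The step as drawn is `COC(=O)[C:5](C(C)=O)=[N+:2]=[N-:7].N#C[C:8](C#N)=[CH2:3]>>COC(=O)[C@:5]1(C(C)=O)[N:2]=[N:7][C:8](C#N)(C#N)[CH2:3]1`. As drawn, from left to right, this step is a 1,3-dipolar cycloaddition of a diazo compound to an alkene. Two bonds form, C5-C3 and N7-C8. C5-N2 drops to a single bond, and C3-C8 drops to a single bond. The ring that closes holds five atoms: C5, N2, N7, C8 and C3.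

The forecaster reasoned that the ester and acetyl groups on C5 would leave the dipole a rather poor electron donor. It reasoned that the two cyano groups on C8 would make the alkene a strong electron acceptor. The barrier was thought to rest on the balance of these two effects. The forecaster assumed that the cost would lie mainly in distorting both partners and in lost conjugation.

The setting, unless another is named: electronic energy, ωB97M-V/def2-TZVP//B3LYP-D3(BJ)/def2-SVP, the gas phase, with a barrier measured from the separated molecules. The calculation finds a barrier of 16.9 kcal/mol above the separated molecules, in electronic energy at ωB97M-V/def2-TZVP//B3LYP-D3(BJ)/def2-SVP in the gas phase. Concerning the height of the saddle point, the blind forecast of 14.0 kcal/mol for the barrier in electronic energy above the separated molecules at ωB97M-V/def2-TZVP//B3LYP-D3(BJ)/def2-SVP in the gas phase was 2.9 kcal/mol too low.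

The same saddle point can also be quoted in other kinds of energy. With zero-point energy included, it stands at a barrier of 17.7 kcal/mol above the separated molecules, in electronic energy with zero-point energy at ωB97M-V/def2-TZVP//B3LYP-D3(BJ)/def2-SVP in the gas phase. Enthalpy comes next, with a barrier of 17.4 kcal/mol above the separated molecules, in enthalpy at ωB97M-V/def2-TZVP//B3LYP-D3(BJ)/def2-SVP in the gas phase. The harmonic treatment of free energy brings a barrier of 30.3 kcal/mol above the separated molecules, in free energy (harmonic, 1 atm) at ωB97M-V/def2-TZVP//B3LYP-D3(BJ)/def2-SVP in the gas phase. Low modes after Grimme bring a barrier of 31.2 kcal/mol above the separated molecules, in free energy (low modes after Grimme, 1 atm) at ωB97M-V/def2-TZVP//B3LYP-D3(BJ)/def2-SVP in the gas phase.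

The standard state of a free energy for dissolved species is the reference concentration at which every species is taken to be present, unit molarity in place of unit gas pressure. The harmonic value then becomes a barrier of 28.4 kcal/mol above the separated molecules, in free energy (harmonic, 1 M) at ωB97M-V/def2-TZVP//B3LYP-D3(BJ)/def2-SVP in the gas phase. With low modes after Grimme, the calculation has a barrier of 29.4 kcal/mol above the separated molecules, in free energy (low modes after Grimme, 1 M) at ωB97M-V/def2-TZVP//B3LYP-D3(BJ)/def2-SVP in the gas phase.

What remains is where the step leads. The forecaster judged the change of two pi bonds into two sigma bonds to be favourable. It expected the lost conjugation of the diazo carbon with its carbonyls to temper that gain. It expected the four substituents packed onto the ring to temper the gain as well.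

The path has a reaction energy of -9.4 kcal/mol between the minima at the two ends of the path, in electronic energy at ωB97M-V/def2-TZVP//B3LYP-D3(BJ)/def2-SVP in the gas phase. The geometry method has a reaction energy of -1.6 kcal/mol between the minima at the two ends of the path, in electronic energy at B3LYP-D3(BJ)/def2-SVP in the gas phase. The relaxed molecules have a reaction energy of -15.5 kcal/mol between the separate, relaxed molecules of the two sides, in electronic energy at ωB97M-V/def2-TZVP//B3LYP-D3(BJ)/def2-SVP in the gas phase. The blind forecast of -30.0 kcal/mol for the reaction energy in electronic energy between the separate, relaxed molecules of the two sides at ωB97M-V/def2-TZVP//B3LYP-D3(BJ)/def2-SVP in the gas phase was 14.5 kcal/mol too low.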